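The methylpiperazine ring, the fluorophenyl group on the indole nitrogen and the pyrrolidinone ring all stay the same on both sides, and that is the place to begin on your question of what actually happens here. Here is the step, with a bromoindole meeting a copper complex: `CN1CCN(c2cn(-c3ccc(F)cc3)c3cc[c:1]([Br:3])cc23)CC1.[Cu:5]<-1(<-[NH:6](CC[NH]1C)C)[N:4]1CCCC1=[O:2]>>[Cu:5]<-1(<-[NH:6](CC[NH]1C)C)([N:4]1C(CCC1)=[O:2])([c:1]1ccc2c(c1)c(cn2-c1ccc(F)cc1)N1CCN(C)CC1)[Br:3]`.

The change drawn is an oxidative addition of an aryl halide to a neutral copper complex. In the indole, C1 is the carbon of the benzene ring that holds Br3, while the fluorophenyl group and the methylpiperazine ring sit on the pyrrole ring. The source of energies and structures is a neural network potential, OrbMol v2. Now read the metal. In the starting complex Cu5 carries dimethylethylenediamine and a deprotonated pyrrolidinone. The diamine holds Cu5 through both of its nitrogens, joined by an ethylene bridge, and N4 is the pyrrolidinone nitrogen, bonded to the carbon that carries O2. In the drawing an arrow marks a bond for which the ligand gives both electrons. By the drawing, Cu5-C1 and Cu5-Br3 form while C1-Br3 breaks. In the end structure Cu5 holds the diamine, N4, C1 and Br3 together.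

The drawing leaves some things open. Do the partners begin as separate molecules? The two molecules lie together as one complex at the start. Does the bromoindole already touch the metal? The aryl halide is not yet bound to Cu5 at the start, and its approach is part of the climb. Which spin state applies? The complex was taken as a singlet throughout. Does H6, on the amine nitrogen, sit near O2? The distance H6···O2 is 2.0 Å in the reactant form, 1.8 Å in the transition structure and 1.8 Å in the product form.

Now follow the atoms that move. How far does the carbon-bromine bond stretch? At the saddle point C1-Br3 measures 2.21 Å; it is 1.90 Å in the reactant form and 2.86 Å in the product form. At the transition state Cu5-C1 is 2.07 Å, in the product form 1.91 Å. Cu5-Br3 runs from 2.39 Å in the transition structure to 2.32 Å in the product form. Cu5-N4 is 1.98 Å at the transition state and 1.92 Å in the product form. What happens to the angles at the metal? The angle C1-Cu5-Br3 is 59° at the saddle and 84° in the product form. The angle N4-Cu5-C1 is 98° at the transition state and 86° in the product form.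

OrbMol v2 was fitted to ωB97M-V/def2-TZVPD; a small network trained at that level on similar steps corrected its electronic energies. Now for the energies, step by step. The zero is the starting minimum, in gas-phase electronic energy, save where noted. The forward climb has an activation barrier of 16.5 kcal/mol in electronic energy. The barrier counts from one arrangement and conformer of the partners, and a lower one is not ruled out. The step ends 11.5 kcal/mol above its start in electronic energy. From the top, the product side faces a return barrier of 5.0 kcal/mol in electronic energy. The electronic energies hold no zero-point energy. With thermal terms added, the calculation gives 15.2 kcal/mol as the free energy of activation at 298 K and one atmosphere (Grimme's treatment of low modes). Thermal terms come from the potential without the correction. In free energy at 298 K, the end minus the start is 10.6 kcal/mol. The earlier and later steps of the cycle were not computed. Copper holds one nitrogen of the chelating ligand only loosely at the end of this step.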